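Two bonds have to be made in `O=[C:8]=[C:3](Cl)Cl.COC(OC)[CH:7]=[O:9]>>COC(OC)[C@@H:7]1[C:3](Cl)(Cl)[C:8](=O)[O:9]1`, C3-C7 and C8-O9, and none has to be broken outright: C3-C8 and C7-O9 each drop to a single bond. The step drawn here, read from left to right, is a [2+2] cycloaddition of a ketene with a carbonyl compound to a beta-lactone.

The ketene is `O=[C:8]=[C:3](Cl)Cl`. Its central carbon, C8, carries an oxygen atom through a double bond and is doubly bonded to C3 as well, so C8 bears no further substituent. C3, the other end of this unit, bears two chlorine atoms and no hydrogen. The carbonyl compound is `COC(OC)[CH:7]=[O:9]`, an aldehyde. Its carbonyl carbon, C7, is doubly bonded to O9 and bears one hydrogen; its remaining substituent is an acetal carbon with one hydrogen and two methoxy groups. Neither that acetal carbon nor its methoxy groups appear among the atoms whose bonds change, and the two chlorine atoms stay on C3.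

Each new bond joins an atom of the ketene to an atom of the aldehyde. The carbon-carbon bond C3-C7 links the chlorinated carbon to the aldehyde carbon, and the carbon-oxygen bond C8-O9 links the central ketene carbon to the aldehyde oxygen.

The product, `COC(OC)[C@@H:7]1[C:3](Cl)(Cl)[C:8](=O)[O:9]1`, contains a new four-membered ring made up of C3, C7, O9 and C8. C8 is now a lactone carbonyl carbon, with its original oxygen outside the ring and O9 as the ring oxygen. C3 is a ring carbon bearing the two chlorine atoms, and C7 bears the hydrogen and the acetal group. C7 is the one stereocentre, drawn with a single configuration.

Counted from the separated molecules: electronic energies, gas phase, geometries from B3LYP-D3(BJ)/def2-SVP throughout. -0.4 kcal/mol: by so much this step's barrier moves from M06-2X/def2-TZVP, 19.8 kcal/mol, to ωB97M-V/def2-TZVP, 19.4 kcal/mol. The 357 steps of its class computed alike show -0.9 kcal/mol in the median for that change, eight of ten between -1.3 kcal/mol and 0.0 kcal/mol: this step lies inside that span. In eight of ten or more of these steps the class's median, added to the barrier at M06-2X/def2-TZVP, gave the barrier at ωB97M-V/def2-TZVP to within 0.9 kcal/mol: on a next step of the class computed alike allow for that much. For this step the sum is 18.9 kcal/mol and the barrier at ωB97M-V/def2-TZVP 19.4 kcal/mol: 0.5 kcal/mol apart, within the allowance.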